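`Fc1cccc(C2([S@@H+:7][SiH2-:4])CC2)c1`

The molecule holds a three-membered carbon ring and a benzene ring, with a fluorine atom meta to the point where the benzene ring is attached. One carbon of the three-membered ring carries both the benzene ring and a sulfur atom. That sulfur, S7, has three partners: this carbon, the silicon atom Si4 and the hydrogen H7. Si4 carries two further hydrogens. S7 is drawn with a positive formal charge and Si4 with a negative one. The reaction as drawn is `Fc1cccc(C2([S@@H+:7][SiH2-:4])CC2)c1>>Fc1cccc(C2([S:7][SiH3:4])CC2)c1`.

The step drawn here, read from left to right, is a shift of a hydrogen from sulfur to silicon in the Lewis adduct of a silylene with a single thiol molecule, the second half of the insertion into the S-H bond, computed in the gas phase.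

Across the arrow, Si4-H7 forms and S7-H7 breaks. Si4 and S7 are neighbours, so H7 moves between two atoms that are directly bonded to each other. The product side is drawn uncharged, and Si4 there carries three hydrogens.

Two conventions apply to all that comes next. Here the level is B3LYP-D3(BJ)/def2-SVP in the gas phase, energies are told in electronic energy and a barrier is measured from the minimum at the reactant end of the path, save where something else is named. By bond order is meant the Wiberg bond order in the IAO basis, by charge the IAO charge.

The atom to watch is H7, on its way between S7 and Si4. What are the lengths of Si4-H7 and S7-H7 near the start of the stretch in which the bonds change? Once 2% of the stretch of the path in which the bonds change lies behind, the electronic energy at B3LYP-D3(BJ)/def2-SVP in the gas phase has come to 9.1 kcal/mol above the minimum at the reactant end of the path; Si4-H7 measures 2.32 Å (bond order 0.05), S7-H7 measures 1.37 Å (0.91).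

Between S7 and Si4 lies a barrier for H7. How high is it? The calculation arrives at a barrier that comes to 12.9 kcal/mol in electronic energy above the minimum at the reactant end of the path at B3LYP-D3(BJ)/def2-SVP in the gas phase. Beside it stands a barrier that comes to 17.2 kcal/mol in electronic energy above the minimum at the reactant end of the path at ωB97M-V/def2-TZVP//B3LYP-D3(BJ)/def2-SVP in the gas phase.

The top of that barrier is the transition state. Where on the path does it lie? The transition state comes at 60% of the stretch of the path in which the bonds change.

What lengths and bond orders do Si4-H7 and S7-H7 have at that place? Once 60% of the stretch of the path in which the bonds change lies behind, the electronic energy at B3LYP-D3(BJ)/def2-SVP in the gas phase has come to 12.9 kcal/mol above the minimum at the reactant end of the path; Si4-H7 measures 1.67 Å (bond order 0.52), S7-H7 measures 1.61 Å (0.45).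

And what kind of transition state is this, judged by the bonds themselves? Judged by how far the bond changes have come at the transition state, 56% on average (under 40% early, over 60% late), the transition state is central; the per cent of the stretch says where it lies on the way, which is another measure. The path runs in one stage.

The atoms to look at once more are H7, Si4 and S7. What are the lengths and bond orders of Si4-H7 and S7-H7 on the far side of the barrier? Once 98% of the stretch of the path in which the bonds change lies behind, the electronic energy at B3LYP-D3(BJ)/def2-SVP in the gas phase has come to 5.3 kcal/mol above the minimum at the reactant end of the path; Si4-H7 measures 1.50 Å (bond order 0.88), S7-H7 measures 2.05 Å (0.10). The point at 98% of that stretch is not the path's end: its energy stands 52.0 kcal/mol above the minimum at the product end of the path. The calculation finds a -46.7 kcal/mol reaction energy in electronic energy between the minima at the two ends of the path at B3LYP-D3(BJ)/def2-SVP in the gas phase.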